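`C=C[C:5]#[N+:1][O-:8].COC(=O)[C:7](Br)=[CH2:3]`

Where on its path does the saddle point of this step lie, and how does that stand among steps of its kind?

Begin with the ring of atoms in which the bonds change: at the saddle point the reacting atoms form a ring of five, C5, N1, O8, C7 and C3, and they come from this reaction: `C=C[C:5]#[N+:1][O-:8].COC(=O)[C:7](Br)=[CH2:3]>>C=C[C:5]1=[N:1][O:8][C@:7](Br)(C(=O)OC)[CH2:3]1`.

The step drawn here, read from left to right, is a 1,3-dipolar cycloaddition of a nitrile oxide to an alkene.

Take the two molecules one at a time. The left-hand one, `C=C[C:5]#[N+:1][O-:8]`, is the nitrile oxide. Its chain of three reacting atoms runs C5, N1, O8. C5 is joined to N1 by a triple bond, N1 carries a formal positive charge, and O8 carries a formal negative charge. The one group on this chain is a vinyl group, and it stands on C5.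

The other molecule, `[CH2:3]=[C:7](Br)C(=O)OC`, is the alkene, with its double bond between C3 and C7. C3 is a methylene end with two hydrogens and no substituent. C7 bears a bromine atom and a methyl ester group, so both substituents of the alkene stand on the same carbon.

Now read across to the product, `C=C[C:5]1=[N:1][O:8][C@:7](Br)(C(=O)OC)[CH2:3]1`. C5-C3 forms, joining the nitrile carbon to the methylene end. O8-C7 forms, joining the oxygen to the carbon with the bromine atom and the ester group. So the two ends of the three-atom chain are tied to the two ends of the alkene double bond. In the same step, C5-N1 drops to a double bond and C3-C7 drops to a single bond. N1-O8 is drawn as a single bond on both sides, and the formal charges on N1 and O8 are absent from the product.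

The drawn product holds a five-membered ring of three carbons, one nitrogen and one oxygen. C5 still carries its vinyl group and now has a double bond to N1 within the ring. C7 still carries the bromine atom and the ester group, and is drawn as a stereocentre with O8 and C3 as its two ring neighbours. C3 is now a ring methylene between C5 and C7.

How far a bond has come means the share that it has made of its change in Wiberg bond order between the path's two ends; energies are electronic, at B3LYP-D3(BJ)/def2-SVP, in the gas phase, counted from the complex of the two partners. The barrier comes to 11.7 kcal/mol, the reaction energy to -37.7 kcal/mol. The saddle point in numbers: C5-C3 2.13 Å (bond order 0.33) and O8-C7 2.47 Å (bond order 0.16). 24%: so far, on the mean, the two forming bonds have come at the saddle point; over 1,461 steps of the class, computed alike, the median is 26%, and the middle eight tenths run from 21% to 31%: this step lies inside that span. Halved at the median of their reaction energies, -34.6 kcal/mol, these steps show a median of 24% at the saddle points of the more downhill half and of 29% in the other half: in this class the bonds have come less far at the saddle points of the more downhill steps; this step is of the more downhill half. Beside two other classes computed alike, from the most downhill on, each with its median reaction energy and the median of how far the bonds have come at its saddle points: this step's own class, 1,461 steps: -34.6 kcal/mol, 26%; 90 steps of the kind a [3,3]-sigmatropic rearrangement of an allylic imidate to an amide (the Overman type): -19.1 kcal/mol, 45%; 210 steps of the kind a Diels-Alder reaction of an azine with an alkene: -7.0 kcal/mol, 42%. On a next step of this step's class allow for 5 points to either side of the class's median: eight of ten or more of its steps lie within that; less far the more downhill that next step is. For steps of this kind the more reliable ωB97M-V/def2-TZVP puts the reaction energy about 10 kcal/mol lower than B3LYP-D3(BJ)/def2-SVP does, which would make it about -48 kcal/mol for this step. At ωB97M-V/def2-TZVP the median reaction energy for this step's class would be about -45 kcal/mol in place of -34.6 kcal/mol. At ωB97M-V/def2-TZVP the median reaction energy for the Diels-Alder reaction of an azine with an alkene would be about -13 kcal/mol in place of -7.0 kcal/mol.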